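The ring in which the bonds change has five reacting atoms at the saddle point of `[N-:4]=[N+:9]=[O:2].O=C1N(C2CC2)C(=O)[CH:3]=[CH:5]1>>O=C1N(C2CC2)C(=O)[C@H:3]2[N:4]=[N:9][O:2][C@@H:5]12`: O2, N9, N4, C3 and C5. As drawn, from left to right, this step is a 1,3-dipolar cycloaddition of nitrous oxide to an alkene.

Note to self: go through the partners atom by atom. Nitrous oxide, `[N-:4]=[N+:9]=[O:2]`, is an open chain of three atoms with N9 in the middle. N4 at one end carries the formal minus charge, N9 carries the formal plus, and O2 stands at the other end, bonded to N9 alone. Nothing else is attached to this chain, neither hydrogen nor carbon.

The alkene partner, `O=C1N(C2CC2)C(=O)[CH:3]=[CH:5]1`, is a maleimide: a ring of five atoms made up of one nitrogen, two carbonyl carbons, C3 and C5. Each of C3 and C5 bears one hydrogen and is bonded to one carbonyl carbon, so each alkene carbon has a carbonyl group right next to it. The ring nitrogen stands between the two carbonyl carbons and carries a cyclopropyl group. That group is on neither alkene carbon. As drawn, C3 and C5 have identical neighbours, so the two ends of the alkene are alike until the new bonds tell them apart.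

Now the changes. Two bonds form: O2-C5 closes on one alkene carbon and N4-C3 closes on the other. No bond breaks as drawn. O2-N9 drops to a single bond, and C5-C3 drops to a single bond. N4-N9 is drawn double on both sides of the arrow. The formal charges on N4 and N9 are gone in the product, `O=C1N(C2CC2)C(=O)[C@H:3]2[N:4]=[N:9][O:2][C@@H:5]12`. There O2 stands between N9 and C5, and N4 stands between N9 and C3. C3 carries its hydrogen, its carbonyl carbon, C5 and N4; C5 carries its hydrogen, its carbonyl carbon, C3 and O2. Both are drawn as stereocentres. The carbonyl groups and the cyclopropyl group stay as drawn, and the new ring shares C5-C3 with the imide ring.

Counted from the complex of the two partners, the energies are electronic, at B3LYP-D3(BJ)/def2-SVP in the gas phase; how far a bond has come is measured by the share made of its change in Wiberg bond order from end to end of the path. 28.2 kcal/mol up to the saddle point, +0.7 kcal/mol from end to end of the path. The saddle point has O2-C5 at 2.03 Å (bond order 0.36) and N4-C3 at 1.98 Å (bond order 0.45). On the mean the two forming bonds have come 43% of their way at the saddle point; the 71 steps of its class computed alike show a median of 42%, eight of ten between 39% and 46%: this step lies inside that span. Of these steps the half with a reaction energy of +0.9 kcal/mol or under has its saddle points at a median of 40%, the other half at 44%: in this class the bonds have come less far at the saddle points of the steps with the lower reaction energies; this step is of the half with the lower reaction energies. Its class beside two others computed alike, in the order of their median reaction energies; each gives that median and the median of how far the bonds have come at the saddle points: 1,461 steps of the kind a 1,3-dipolar cycloaddition of a nitrile oxide to an alkene: -34.6 kcal/mol, 26%; 90 steps of the kind a Wolff rearrangement: -23.2 kcal/mol, 40%; this step's own class, 71 steps: +0.9 kcal/mol, 42%. On a next step of this step's class allow for 4 points to either side of the class's median: eight of ten or more of its steps lie within that; less far the lower that next step's reaction energy. On the same geometries ωB97M-V/def2-TZVP gives this step a reaction energy of -5.4 kcal/mol. Whether the step is uphill or downhill therefore depends on the level. At ωB97M-V/def2-TZVP the median reaction energy for this step's class would be about -5 kcal/mol in place of +0.9 kcal/mol, so over half of the steps counted for it are downhill, not uphill. At ωB97M-V/def2-TZVP the median reaction energy for the 1,3-dipolar cycloaddition of a nitrile oxide to an alkene would be about -45 kcal/mol in place of -34.6 kcal/mol. At ωB97M-V/def2-TZVP the median reaction energy for the Wolff rearrangement would be about -33 kcal/mol in place of -23.2 kcal/mol.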